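How high is the barrier when the dichlorophenyl ring of this pyrimidine turns through the plane of its neighbouring ring? The drawing sets out the case: `O=[N+]([O-])c1ccc(NCCNc2nc[c:6](-[c:4]3nnn[nH]3)[c:7](-[c:2]3[cH:8]cc(Cl)c[c:9]3[Cl:3])[n:5]2)nc1`. We ran OrbMol v2, a neural network potential. The pyrimidine ring carries its substituents as follows. At the carbon flanked by both ring nitrogens, an ethylenediamine link runs out to a pyridine ring bearing a nitro group. At C6 sits a tetrazole ring, joined through its carbon C4 by the bond C6-C4, with a hydrogen on one of its ring nitrogens. At C7 sits the dichlorophenyl ring, joined through C2, and C7-C2 is the bond that carries the turn. The motion is a biaryl-type turn through the plane. The atoms that matter are those bonded to the ends of that bond: C6 and N5 on the pyrimidine side, C8 and C9 on the phenyl side. Around C7-C2, C9 bears a chlorine, C8 bears a hydrogen, C6 bears an aryl ring and N5 is bare. The second chlorine stands across the phenyl ring from C2, away from the bond. In the flat form C6 lines up with C8, and N5 with C9.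

The drawing leaves several matters open. How far apart do the ring planes stand before the turn begins? Which edge of the passage comes tightest? Do the bond and the angle at C2 give way? Does the tetrazole ring stay put while its neighbour goes by? Does the end lie above the start, and by how much?

The geometry answers in turn. The angle between the two ring planes is about 60° at the start, 2° at the saddle point and about 55° at the end. The torsion C6-C7-C2-C9 is -176° at the saddle point. On the edge where C6 faces C8, the closest contact at the saddle point is C4···H8 at 2.15 Å. At the saddle point, where N5 meets C9, N5···Cl3 is down to 2.82 Å. C7-C2 reads 1.50 Å at the saddle point, against 1.49 Å at the start and 1.49 Å at the end. The angle C7-C2-C9 is 123° at the start, 125° at the saddle point and 123° at the end. C6-C4 turns as well on the way.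

The energies complete the walk. Barriers start at the starting form and are given as gas-phase electronic energy. The path crosses a saddle point 11.0 kcal/mol above the start. Only one starting conformer was followed. The step ends 5.7 kcal/mol above its start. Only this passage was computed, not the one that brings C6 past C9. The same profile carries a return barrier of 5.3 kcal/mol. The potential was fitted to ωB97M-V/def2-TZVPD.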